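`C[C:7]#[N+:5][S-:8].C[CH:1]=[O:3]`

Read by their labels, the bonds in play are C7-C1, S8-O3, C7-N5 and C1-O3 in `C[C:7]#[N+:5][S-:8].C[CH:1]=[O:3]>>C[C:7]1=[N:5][S:8][O:3][C@H:1]1C`.

The step drawn here, read from left to right, is a 1,3-dipolar cycloaddition of a nitrile sulfide to a carbonyl group. This way round is one of two ways in which these two partners could add; calculation alone does not settle which way such partners take in an experiment.

On the left stands the nitrile sulfide `C[C:7]#[N+:5][S-:8]`, with a methyl group on C7, a triple bond from C7 to N5, a formal plus charge on N5 and a formal minus charge on the end atom S8. Its partner is acetaldehyde, `C[CH:1]=[O:3]`, whose carbonyl carbon C1 carries a methyl group and a hydrogen and has a double bond to O3. On the right stands one molecule, `C[C:7]1=[N:5][S:8][O:3][C@H:1]1C`, a five-membered ring of C7, N5, S8, O3 and C1. C7-C1 is the new carbon-carbon bond, and it joins the carbon end of the nitrile sulfide to the carbonyl carbon. S8-O3 is the new sulfur-oxygen bond, and it joins the sulfur end to the carbonyl oxygen. No bond breaks outright. C7-N5 goes from a triple bond to a double bond, and C1-O3 drops to a single bond. The product carries no formal charges. C1 is a stereocentre in the product, drawn as one hand.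

In this class two molecules become one; for both reaction energies the reactant side's energy is taken off the product side's: a difference between the separate, relaxed molecules of the two sides; the level is B3LYP-D3(BJ)/def2-SVP in the gas phase, for geometries and harmonic frequencies too. A correction of +3.9 kcal/mol leads from this step's reaction energy of -14.5 kcal/mol in electronic energy to -10.6 kcal/mol with zero-point energy. Zero-point energy is what vibrations hold even at absolute zero; where two molecules join, part of their translation and rotation turns into new vibrations, which add to the product side's zero-point energy. Over 22,029 computed steps of every class in which two molecules become one (up to 28 non-hydrogen atoms), the middle one of the corrections is +4.5 kcal/mol; four in five stay between +3.4 kcal/mol and +5.6 kcal/mol; without a class to go by, the estimate is the electronic reaction energy plus 4.5 kcal/mol, give or take 1.1 kcal/mol. That margin comes from the classes counted, most of them cycloadditions, and holds less often outside them. Within the class, over 63 counted steps, the correction has its median at +3.7 kcal/mol; +3.1 kcal/mol to +4.6 kcal/mol holds four of five; this step lies inside that range. With the class known, add 3.7 kcal/mol to a further step's electronic reaction energy to get the one with zero-point energy, with a margin of 0.9 kcal/mol (how far that range reaches from its median); what the margin covers is the correction's spread, not the error of a reaction energy. The coarser rule, worked on this step, gives -10.0 kcal/mol where the calculation has -10.6 kcal/mol: 0.6 kcal/mol apart, inside the coarser rule's margin of 1.1 kcal/mol. The class's rule yields -14.5 kcal/mol plus 3.7 kcal/mol, that is -10.8 kcal/mol, and leaves 0.2 kcal/mol to the computed -10.6 kcal/mol: inside the class's margin of 0.9 kcal/mol; the nearer estimate is the class's. B3LYP-D3(BJ)/def2-SVP puts this step's electronic reaction energy too high: on the same geometries ωB97M-V/def2-TZVP gives -24.9 kcal/mol.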